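`C/C(=N\O)[C@@H]1[O:9][CH2:4]1`

Notes to self on this one. The reacting carbon C4 is the methylene end of an epoxide: it bears the two hydrogens H4a and H4b, and it is bonded to the ring oxygen O9 and to the other ring carbon. That other ring carbon carries one hydrogen and the side chain, and O9 is bonded to it as well. The side chain is an oxime: a carbon double-bonded to nitrogen, with a methyl group on that carbon and a hydroxyl group on the nitrogen. The oxime carbon stands two bonds from C4.

The step as drawn: `C/C(=N\O)[C@@H]1[O:9][CH2:4]1>>C/C(=N\O)[C@@H]1[O+:9]=[C-:4]1.[H][H]`. By its class are meant the steps of two public data sets, computed anew, that share its pattern of bonds formed, broken and changed in order between the same elements.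

One molecule goes in and two come out. The reactant is `C/C(=N\O)[C@H]1[CH2:4][O:9]1`, a three-membered ring of two carbons and one oxygen with the oxime on it. Both hydrogens that react sit on the same carbon, C4. The C4-H4a bond breaks, the C4-H4b bond breaks, and the new H4a-H4b bond forms. That new bond is the whole of the small product, dihydrogen, `[H][H]`. C4-O9 rises to a double bond. The organic product, `C/C(=N\O)[C@H]1[C-:4]=[O+:9]1`, still has its three-membered ring, now with a carbon-oxygen double bond inside it: C4 bears no hydrogen and a formal negative charge, and O9 bears a formal positive charge. The methyl group, the hydroxyl group and the carbon-nitrogen double bond are drawn the same on both sides of the arrow. At the saddle point, three of the four named atoms form a ring, and a bond that changes lies outside it.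

Geometries from B3LYP-D3(BJ)/def2-SVP; on them electronic energies in the gas phase, barriers from the minimum at the reactant end of the path. This step's barrier is 93.1 kcal/mol at B3LYP/def2-SVP and 92.7 kcal/mol at B3LYP-D3(BJ)/def2-SVP: it moves by -0.4 kcal/mol. Among the 75 steps of its class computed alike the median move is -0.7 kcal/mol; between -0.9 kcal/mol and -0.5 kcal/mol lie eight of ten: this step lies over the upper end of that span. A next step of this class computed alike: its barrier at B3LYP/def2-SVP plus the class's median, give or take 0.2 kcal/mol, is what to expect at B3LYP-D3(BJ)/def2-SVP: it held in eight of ten or more of these steps. For this step the sum did not come within the allowance: 92.4 kcal/mol, 0.3 kcal/mol from its barrier at B3LYP-D3(BJ)/def2-SVP; without the median added the miss is 0.4 kcal/mol; this step is one of the 75 steps counted.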